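Study notes, one step, read from the drawing: `CC(C)(C)[N+:3](=[CH2:5])[O-:4].CO[CH:6]=[CH2:9]>>CO[C@@H:6]1[O:4][N:3](C(C)(C)C)[CH2:5][CH2:9]1`. On the left, the tert-butyl group sits on N3, and N3 carries the formal positive charge. O4 is bonded to N3 and carries the formal negative charge. C5 is a plain methylene end, double-bonded to N3. In the partner, the methoxy group sits on C6, and C9 is a plain methylene end. The step drawn here, read from left to right, is a 1,3-dipolar cycloaddition of a nitrone to an alkene.

Reading across the arrow, C5-C9 forms and O4-C6 forms. C5-N3 drops to a single bond, and C9-C6 drops to a single bond. The product ring holds five atoms, in the order O4, N3, C5, C9, C6, with the methoxy group on C6 and the tert-butyl group on N3.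

Now the calculation. The saddle point is the exo one, and its reacting atoms form a ring of five atoms. It and the minima on both sides were optimised at B3LYP-D3(BJ)/def2-SVP, and every other level here is a single point on those geometries. How high is the barrier at the geometry's own level? How far does the number differ at each other level, and in which direction? And what happens to the reaction energy?

For these notes, unless the sentence names something else, read every energy as electronic energy at B3LYP-D3(BJ)/def2-SVP in the gas phase and every barrier as measured from the separated molecules. Start at home: the calculation has a barrier of 6.3 kcal/mol above the separated molecules, in electronic energy at B3LYP-D3(BJ)/def2-SVP in the gas phase. For the full step it has a reaction energy that comes to -33.0 kcal/mol between the separate, relaxed molecules of the two sides, in electronic energy at B3LYP-D3(BJ)/def2-SVP in the gas phase.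

Staying with the same basis set, the next single point brings a barrier of 13.1 kcal/mol above the separated molecules, in electronic energy at B3LYP/def2-SVP//B3LYP-D3(BJ)/def2-SVP in the gas phase. The full step there comes out as a reaction energy that comes to -26.2 kcal/mol between the separate, relaxed molecules of the two sides, in electronic energy at B3LYP/def2-SVP//B3LYP-D3(BJ)/def2-SVP in the gas phase. With B3LYP-D3(BJ)/def2-SVP as the reference, B3LYP/def2-SVP//B3LYP-D3(BJ)/def2-SVP gives a barrier, counted from the separated molecules, that is 6.8 kcal/mol higher, in electronic energy in the gas phase.

Next, another functional on the same basis set. The saddle point now carries a barrier of 5.3 kcal/mol above the separated molecules, in electronic energy at PBE0-D3(BJ)/def2-SVP//B3LYP-D3(BJ)/def2-SVP in the gas phase. The step as a whole shows a reaction energy that comes to -39.9 kcal/mol between the separate, relaxed molecules of the two sides, in electronic energy at PBE0-D3(BJ)/def2-SVP//B3LYP-D3(BJ)/def2-SVP in the gas phase. With B3LYP-D3(BJ)/def2-SVP as the reference, PBE0-D3(BJ)/def2-SVP//B3LYP-D3(BJ)/def2-SVP moves the barrier, counted from the separated molecules, by no more than 1.0 kcal/mol, in electronic energy in the gas phase: the two values count as about the same.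

Now a new functional and a new basis set at once. This single point yields a barrier of 10.6 kcal/mol above the separated molecules, in electronic energy at M06-2X/6-311+G(d,p)//B3LYP-D3(BJ)/def2-SVP in the gas phase. For the full step it yields a reaction energy that comes to -36.5 kcal/mol between the separate, relaxed molecules of the two sides, in electronic energy at M06-2X/6-311+G(d,p)//B3LYP-D3(BJ)/def2-SVP in the gas phase. With B3LYP-D3(BJ)/def2-SVP as the reference, M06-2X/6-311+G(d,p)//B3LYP-D3(BJ)/def2-SVP gives a barrier, counted from the separated molecules, that is 4.3 kcal/mol higher, in electronic energy in the gas phase.

The last two levels share a functional and differ in basis set. The first of them brings a barrier of 11.2 kcal/mol above the separated molecules, in electronic energy at ωB97X-D/6-311+G(d,p)//B3LYP-D3(BJ)/def2-SVP in the gas phase. Its full step comes out as a reaction energy that comes to -34.7 kcal/mol between the separate, relaxed molecules of the two sides, in electronic energy at ωB97X-D/6-311+G(d,p)//B3LYP-D3(BJ)/def2-SVP in the gas phase. With B3LYP-D3(BJ)/def2-SVP as the reference, ωB97X-D/6-311+G(d,p)//B3LYP-D3(BJ)/def2-SVP gives a barrier, counted from the separated molecules, that is 4.9 kcal/mol higher, in electronic energy in the gas phase. The second brings a barrier of 12.9 kcal/mol above the separated molecules, in electronic energy at ωB97X-D/def2-TZVP//B3LYP-D3(BJ)/def2-SVP in the gas phase. Its full step comes out as a reaction energy that comes to -33.2 kcal/mol between the separate, relaxed molecules of the two sides, in electronic energy at ωB97X-D/def2-TZVP//B3LYP-D3(BJ)/def2-SVP in the gas phase. With B3LYP-D3(BJ)/def2-SVP as the reference, ωB97X-D/def2-TZVP//B3LYP-D3(BJ)/def2-SVP gives a barrier, counted from the separated molecules, that is 6.6 kcal/mol higher, in electronic energy in the gas phase.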